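On seeing `O=CCC#CCO` beside `C=COC#CCO`, the forecaster thought of a thermal shift of the alkynyl group across the aldehyde unit. What do the drawn structures alone say? In `OCC#[C:6][CH2:1][CH:2]=[O:3]>>OCC#[C:6][O:3][CH:2]=[CH2:1]` the alkynyl carbon C6 is joined to the methylene carbon C1, and C1 is joined to the aldehyde carbon C2, which carries O3. C6-O3 forms and C6-C1 breaks. C1-C2 rises to a double bond, and C2-O3 drops to a single bond. The hydroxymethyl group at the other end of the triple bond is the same on both sides of the arrow.

How would the saddle point look? The forecaster pictured C6 bridging the fragment made of C1, C2 and O3, at roughly equal distance from the two end atoms. It reasoned that a shift of this kind is electronically disfavoured, and it thought that the second pi system of the alkyne could ease this only in part. The barrier was therefore expected to be very high. The forecaster judged that giving up the carbonyl group for an enol ether should cost energy, and that this should push the saddle point toward the product. It argued, however, that the bridging arrangement would decide the geometry, so that both partial bonds should be long and the transition state central.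

What has to be known before anything else is where C6 stands between its two partners. In the optimised saddle point the reacting atoms form a ring of four atoms, and the structure has a single imaginary frequency of 500i cm-1. The new contact comes out as C6-O3 at 1.44 Å at the transition state, to be set beside C6-O3 at 1.30 Å at the product end of the path. On this distance, the blind forecast of 1.95 Å for C6-O3 at the transition state is 0.51 Å longer than the calculated value. What of the bond that C6 gives up? It starts as C6-C1 at 1.45 Å at the reactant end of the path, and the saddle point shows C6-C1 at 1.94 Å at the transition state. The forecast of 2.10 Å for C6-C1 is 0.16 Å longer than the calculated value.

Lengths alone do not tell how much bonding is left, and a second measure is needed; bond orders are Wiberg bond orders in the IAO basis and charges are IAO charges, at B3LYP-D3(BJ)/def2-SVP. By that measure C6-O3 has made 72% of its change in bond order at the transition state, and C6-C1 has made 59% of its change in bond order. For the pair, the two forming and breaking bonds have made 66% of their change in bond order on average. As to the place of the saddle point on the path: the blind forecast that the transition state would be central does not hold: the saddle point is late.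

How high is the climb? A convention must be fixed before that can be answered: unless something else is named, an energy here is an electronic energy at ωB97M-V/def2-TZVP on geometries from B3LYP-D3(BJ)/def2-SVP in the gas phase, and a barrier is counted from the minimum at the reactant end of the path. The two ends of the path are separated by a reaction energy of 25.7 kcal/mol in electronic energy between the minima at the two ends of the path at ωB97M-V/def2-TZVP//B3LYP-D3(BJ)/def2-SVP in the gas phase. For the climb itself the calculation finds a barrier in electronic energy above the minimum at the reactant end of the path at ωB97M-V/def2-TZVP//B3LYP-D3(BJ)/def2-SVP in the gas phase that comes to 95.3 kcal/mol. Concerning that height, the blind forecast of 58.0 kcal/mol for the barrier in electronic energy above the minimum at the reactant end of the path at ωB97M-V/def2-TZVP//B3LYP-D3(BJ)/def2-SVP in the gas phase lies 37.3 kcal/mol under the calculated value.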